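Student: How high is the barrier for opening `C=CC12C=C(N)N1N2` to `C=Cc1cc(N)n[nH]1`, and what does the transition state look like?

Tutor: Let us begin with what a forecaster had in hand. It saw the two drawn structures, the list of bonds that change, and the method to be used. It saw no energy, no length and no bond order from the calculation.

The structures themselves say a good deal. With labels the step reads `C=C[C:4]12N[N:9]1[C:6](N)=[CH:1]2>>C=C[c:4]1[nH][n:9][c:6](N)[cH:1]1`. In the reactant a three-membered ring of C4, N9 and the nitrogen that bears hydrogen is fused to a four-membered ring of C4, C1, C6 and N9. The two rings share C4-N9, and this bond breaks. What remains is one five-membered ring with the vinyl group on C4 and the amino group on C6.

From this the forecaster reasoned that the opening would release a great deal of energy. It argued that the shared bond should be weak from the start. The forecaster thought that the vinyl group would steady whatever character develops on C4 as the bond stretches. It also thought that the amino group would push electron density through C6-C1 toward C4. For such a cleavage the forecaster expected an early transition state, and it expected the bond to need only some lengthening before the system could run on to the product. The barrier should then be low, it concluded.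

Now to the calculation, beginning with the geometry. The optimised reactant has a C4-N9 distance of 1.48 Å at the reactant end of the path, and the saddle point shows a C4-N9 distance of 1.90 Å at the transition state. On that length, the forecast of 1.95 Å for C4-N9 is 0.05 Å longer than the calculated value and counts as a hit.

The next question is how much bonding is left at that distance. A word on definitions: the charges are IAO charges and the bond orders are of Wiberg's kind, in the IAO basis, at B3LYP-D3(BJ)/def2-SVP. The analysis yields a bond order of 0.44 for C4-N9 at the transition state, and C4-N9 has covered 61% of the way to its product bond order. The neighbouring ring bonds show a bond order of 1.04 for C4-C1, a bond order of 1.47 for C6-C1 and a bond order of 1.12 for C6-N9. The two atoms that part can be followed by their charges as well. At the start there is C4 with a charge of 0.22 e at the reactant end of the path beside N9 with a charge of -0.26 e. At the top of the path there is C4 with a charge of 0.30 e at the transition state beside N9 with a charge of -0.40 e. As to the course of the path, the path runs in one stage. Concerning where the saddle point lies on it, the blind forecast that the transition state would be early does not hold: the saddle point is late.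

Last come the energies, and their convention is this: barriers are counted from the minimum at the reactant end of the path; unless something else is named they are given in electronic energy, in the gas phase, at M06-2X/def2-TZVP//B3LYP-D3(BJ)/def2-SVP. For the whole step the calculation finds a reaction energy of -75.6 kcal/mol in electronic energy between the minima at the two ends of the path at M06-2X/def2-TZVP//B3LYP-D3(BJ)/def2-SVP in the gas phase. The climb to the saddle point comes out as a barrier of 21.0 kcal/mol in electronic energy above the minimum at the reactant end of the path at M06-2X/def2-TZVP//B3LYP-D3(BJ)/def2-SVP in the gas phase. The blind forecast of 12.0 kcal/mol for the barrier in electronic energy above the minimum at the reactant end of the path at M06-2X/def2-TZVP//B3LYP-D3(BJ)/def2-SVP in the gas phase lies 9.0 kcal/mol under the calculated value.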